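What could the forecaster see, and what lay hidden from it? It had the structures of the reaction, `[C@@H]12[C@@H](C1(C)C)[C@@H]([C@H]([CH:7]=[O:6])[C@@]1(CC2)OC1)C(C=O)=C.[N:8]1([C@H]([C:4](=O)[OH:11])CCC1)[C:10]1=[CH:5]CCCC1>>CC1(C)[C@H]2[C@H](C(C=O)=C)[C@H]([C@H:7]([OH:6])[C@@H:5]3CCCC/[C:10]3=[N+:8]3/CCC[C@H]3[C:4](=O)[O-:11])[C@@]3(CC[C@@H]12)OC3`, together with the list of bonds that change, and it had no number from the calculation. As drawn, the step is an addition of a proline enamine to an aldehyde.

Anyone can read the same drawing. In the reactants H11 is bonded to O11 in the acid group on the proline ring, and C7 is the aldehyde carbon bearing O6. The substrate holds a second aldehyde group and an epoxide ring, and neither carries a label. In the product C7 is bonded to C5 and the former H11 is bonded to O6, while N8 bears a formal positive charge and O11 a formal negative one. Two bonds form, C7-C5 and O6-H11, and one breaks, H11-O11.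

What must be judged from such a drawing alone? Three things are in question: the barrier, and the lengths of C7-C5 and H11-O11 at the transition state.

The forecaster argued that separating charge would be costly, so the proton should move along with the new carbon-carbon bond. The forecaster expected H11 to be strongly stretched from O11 at the saddle point, and it pictured the proton shared between the two oxygens. The forecaster reasoned that charge would have to build before the proton could transfer, so C7-C5 should be fairly tight at the transition state. The forecaster judged that acid activation and a good enamine donor should hold the barrier down. It thought that contacts present in the reactants might be lost at the transition state, and it expected a cost from that.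

What stands behind the numbers that can test all this? A neural network potential named OrbMol v2 gave both energies and geometries. The scale is gas-phase electronic energy, from the complex of both partners, unless noted.

What separates the two sides in energy? The calculation returns a reaction energy that comes to -1.7 kcal/mol from one end of the path to the other. And how high is the climb? The step has a barrier that comes to 10.5 kcal/mol. The blind forecast of 13.0 kcal/mol for the barrier ended up 2.5 kcal/mol too high. A single initial conformer lies behind the barrier.

Next comes the carbon-carbon distance, which needs a reference. The optimised structures set C7-C5 measuring 1.58 Å at the product end beside C7-C5 of length 1.98 Å at the transition state. The forecast of 1.93 Å for C7-C5 proved 0.05 Å too short.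

A distance alone leaves open how much bond is present. The bond orders are Wiberg values, taken from GFN2-xTB. Around the new carbon-carbon link the saddle point shows a bond order of 0.44 for C7-C5 at the transition state, a bond order of 1.33 for C10-C5 and a bond order of 1.37 for N8-C10. At the oxygens it shows a bond order of 1.42 for C7-O6 and a bond order of 1.25 for O11-C4. For the proton the same structure has a bond order of 0.21 for O6-H11 and a bond order of 0.63 for H11-O11.

Where exactly is the proton, then? Two distances are needed. On the aldehyde oxygen the calculation gives O6-H11 of length 1.41 Å in the transition structure and O6-H11 measuring 1.00 Å at the product end of the path. On the acid oxygen it has H11-O11 measuring 0.98 Å at the start of the path and H11-O11 measuring 1.06 Å at the transition state. The forecast of 1.20 Å for H11-O11 was 0.14 Å too long. The potential approximates ωB97M-V in def2-TZVPD. To agree with DFT on similar steps, the energy of the saddle point was lowered by three tenths of a kcal/mol.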